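The question is how high the barrier of the step `C[N+:2](C)([O-:1])[CH:9]1CC(C(F)(F)F)(C(F)(F)F)[CH2:4]1>>C[N:2](C)[OH:1].FC(F)(F)C1(C(F)(F)F)C[CH:9]=[CH:4]1` stands and what its transition state looks like. The forecaster could see the structures and the bonds that change, and it could see no number from the calculation. The reactant `C[N+:2](C)([O-:1])[CH:9]1CC(C(F)(F)F)(C(F)(F)F)[CH2:4]1` is built on a four-membered carbon ring. C9 carries N2, and N2 carries two methyl groups and O1. Formally N2 is positive and O1 negative. C4 is a ring neighbour of C9 and carries H4. The other ring neighbour of C4 carries two trifluoromethyl groups, and a methylene carbon links that atom back to C9. The products are `C[N:2](C)[OH:1]` and `FC(F)(F)C1(C(F)(F)F)[CH:4]=[CH:9]C1`. Reading the two sides, H4-O1 forms, H4-C4 and C9-N2 break, and C4-C9 rises to a double bond. As drawn, from left to right, this step is a Cope elimination.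

The forecaster pictured O1 taking H4 from C4 with C9-N2 breaking in the same motion. It reasoned that the two trifluoromethyl groups would draw electrons away from C4. It expected H4 to come away more easily on that account, and that ease should lower the barrier. The forecaster argued that a double bond inside a four-membered ring would be costly. That cost should raise the barrier above an open-chain case. The forecaster judged that the syn arrangement on the small ring would carry no conformational penalty. It concluded that the barrier should come from a balance of these opposing effects. C9-N2 should be stretched at the transition state yet still unsevered. The forming H4-O1 bond should stand roughly midway. The transition state as a whole should be central.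

Now the energy. Here the level is ωB97M-V/def2-TZVP//B3LYP-D3(BJ)/def2-SVP in the gas phase, energies are told in electronic energy and a barrier is measured from the minimum at the reactant end of the path, save where something else is named. The calculation gives a barrier of 29.9 kcal/mol in electronic energy above the minimum at the reactant end of the path at ωB97M-V/def2-TZVP//B3LYP-D3(BJ)/def2-SVP in the gas phase. The blind forecast of 28.0 kcal/mol for the barrier in electronic energy above the minimum at the reactant end of the path at ωB97M-V/def2-TZVP//B3LYP-D3(BJ)/def2-SVP in the gas phase proved 1.9 kcal/mol too low, which counts as a hit. Across the whole step there is a reaction energy that comes to 11.5 kcal/mol in electronic energy between the minima at the two ends of the path at ωB97M-V/def2-TZVP//B3LYP-D3(BJ)/def2-SVP in the gas phase.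

How far has C9-N2 stretched at the saddle point? The optimised structures have a C9-N2 distance of 1.52 Å at the reactant end of the path and a C9-N2 distance of 1.95 Å at the transition state. The forecast of 1.98 Å for C9-N2 proved 0.03 Å too long, which counts as a hit. And the hydrogen in transit? The oxygen side shows an H4-O1 distance of 1.17 Å and an H4-O1 distance of 0.97 Å at the product end of the path. For the oxygen-hydrogen distance, the blind forecast of 1.25 Å for H4-O1 at the transition state proved 0.08 Å too long, which counts as a hit. The carbon side shows an H4-C4 distance of 1.10 Å at the reactant end of the path and an H4-C4 distance of 1.45 Å at the transition state.

The remaining question is how far each bond has come. The bond orders are of Wiberg's kind, in the IAO basis and the charges are IAO charges, at B3LYP-D3(BJ)/def2-SVP. Among the charges, O1 carries a charge of -0.71 e on O1 at the reactant end of the path and a charge of -0.48 e on O1 at the transition state. N2 carries a charge of 0.28 e on N2 at the reactant end of the path and a charge of 0.14 e on N2 at the transition state. The saddle point itself has H4-O1 with a bond order of 0.50, H4-C4 with a bond order of 0.38 and C9-N2 with a bond order of 0.48. The bond order of C9-N2 at the transition state, 0.48, is larger than that of H4-C4, 0.38. Inside the ring stands C4-C9 with a bond order of 1.30 at the transition state. Along the path H4-C4 and H4-O1 change together, and at the transition state, H4-C4 and H4-O1 are about equally far along. H4-O1 has covered 58% of the way to its product bond order at the transition state, and H4-C4 has covered 59% of the way to its product bond order. C9-N2 has covered 46% of the way to its product bond order. The path runs in one stage. On average the three forming and breaking bonds stand at 55% of their change in bond order at the transition state, and the three bonds show a synchronicity of 0.93 at the transition state. As for the look of the saddle point, the blind forecast that the transition state would be central holds: this is a central transition state.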